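`[CH2:9]=[N+:8]=[N-:6].c1coc([C:3]#[CH:7])n1>>c1coc([C:3]2=[CH:7][N:6]=[N:8][CH2:9]2)n1`

`[CH2:9]=[N+:8]=[N-:6].FC(F)[C:3]#[CH:7]>>FC(F)[C:3]1=[CH:7][N:6]=[N:8][CH2:9]1`

The pair shown is made of two reactions of a single class: from left to right as drawn, a 1,3-dipolar cycloaddition of a diazo compound to an alkyne each time.

One group separates the two reactions: the oxazol-2-yl member carries an oxazol-2-yl ring on C3, and the difluoromethyl member carries a difluoromethyl group there. The left-hand side of each reaction holds two molecules: diazomethane, with C9, N8 and N6 in a row, and a terminal alkyne, with its triple bond between C3 and C7. The right-hand side holds one molecule, built on a five-membered ring of C3, C7, N6, N8 and C9. For both members, the right-hand side has two new bonds, C9-C3 and N6-C7. No pair of atoms bonded on the left is unbonded on the right. C9-N8 drops to a single bond, and the triple bond C3-C7 is a double bond in the ring. The formal charges on N8 and N6 are gone. The oxazol-2-yl ring is attached through its carbon between oxygen and nitrogen, the difluoromethyl group through the carbon bearing the two fluorines. On the left, the group sits on the alkyne carbon C3; on the right, it sits on the ring carbon C3. That places it directly on an atom whose bonds change, the atom that takes the new bond to C9, and next to C7.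

Lower means further towards the negative; at 1.0 kcal/mol or less apart, two reaction energies are too close to call; the structures of reactants and products were optimised once, at B3LYP-D3(BJ)/def2-SVP, and both levels use them; neither the kind of energy nor the medium changes: each number is an electronic reaction energy in the gas phase; either member's reaction energy is a difference between the separate, relaxed molecules of the two sides: right-hand side less left-hand side.

At B3LYP/def2-SVP the oxazol-2-yl member shows a reaction energy of -55.3 kcal/mol, the difluoromethyl member one of -54.1 kcal/mol: the oxazol-2-yl member is lower in reaction energy by 1.2 kcal/mol.

At B3LYP-D3(BJ)/def2-SVP, -60.2 kcal/mol is computed as the reaction energy of the oxazol-2-yl member, -58.7 kcal/mol as that of the difluoromethyl member; the oxazol-2-yl member's reaction energy is the lower of the two, by 1.5 kcal/mol.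

The difluoromethyl member's reaction energy less the oxazol-2-yl member's equals the energy of an exchange on paper, in which the difluoromethyl member's reaction runs forwards and the oxazol-2-yl member's backwards.

On going from B3LYP/def2-SVP to B3LYP-D3(BJ)/def2-SVP the reaction energy of the oxazol-2-yl member shifts by -4.9 kcal/mol, the one of the difluoromethyl member by -4.6 kcal/mol; that takes the difference from +1.2 kcal/mol to +1.5 kcal/mol: a change of 0.3 kcal/mol.

For 329 pairs from 315 reactions of the class, signs aside, the median is 6.8 kcal/mol for a reaction energy's shift and 0.7 kcal/mol for a difference's change, and 1.7 kcal/mol bounds the change in eight pairs out of ten; a lower member is named at B3LYP/def2-SVP in 241 pairs; at B3LYP-D3(BJ)/def2-SVP that member stays lower in 218, gives way in 5, and the call is too close in 18; that count includes this pair.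

If a further pair from the class is to be judged, the difference at B3LYP/def2-SVP is kept as the estimate at B3LYP-D3(BJ)/def2-SVP, with 1.7 kcal/mol either way covering eight cases out of ten; the ranking is kept in 218 of 241 ranked pairs; one reaction energy alone shifts by 6.8 kcal/mol in the median, at least double the 0.7 kcal/mol of a difference; the counts compare one setting with the other and give no verdict on either level.

The rule, applied to this pair, misses by 0.3 kcal/mol, within the 1.7 kcal/mol allowed; the oxazol-2-yl member stays the lower member, at B3LYP/def2-SVP and at B3LYP-D3(BJ)/def2-SVP.

How often such an estimate holds was counted on some computed cases of the class; for further cases it may hold less often.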